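`[CH:9]#[N+:3][CH2-:1].N#CC[CH:8]=[CH2:5]>>N#CC[C@@H:8]1[CH2:1][N:3]=[CH:9][CH2:5]1`

`[CH:9]#[N+:3][CH2-:1].CC(=O)O[CH:8]=[CH2:5]>>CC(=O)O[C@@H:8]1[CH2:1][N:3]=[CH:9][CH2:5]1`

Each of the two reactions drawn here, read from left to right, is a 1,3-dipolar cycloaddition of a nitrile ylide to an alkene.

The single change between the two structures is the group on C8, an atom that gains a bond in the reaction: a cyanomethyl group in the cyanomethyl member, and an acetoxy group, bound through its oxygen, in the acetoxy member. The rest of the two drawings is identical. One reactant in both is the nitrile ylide, a chain of C9, N3 and C1, drawn with a positive charge on N3, a negative charge on the methylene carbon C1 and a carbon-nitrogen triple bond to C9. The other is a monosubstituted alkene, whose double bond joins C8 to the terminal methylene carbon C5. Two new bonds form in each reaction, C9-C5 and C1-C8, and C5-C8 drops to a single bond. No bond breaks as drawn: the carbon-nitrogen triple bond remains as a double bond. Each product is a five-membered cyclic imine, its ring running through C1, N3, C9, C5 and C8.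

Which barrier is the lower is said only for gaps over 1.0 kcal/mol; every barrier below is computed at B3LYP-D3(BJ)/def2-SVP in the gas phase; one set of geometries, from B3LYP-D3(BJ)/def2-SVP, serves both kinds of energy, and the harmonic frequencies come from there too; either member's barrier starts from the separated molecules; the zero-point-corrected energy is the electronic energy plus the zero-point energy of the harmonic vibrations.

In electronic energy the calculation gives 3.2 kcal/mol for the cyanomethyl member and 4.8 kcal/mol for the acetoxy member; the cyanomethyl member's is the lower by 1.6 kcal/mol.

In the zero-point-corrected energy one finds a barrier of 4.7 kcal/mol for the cyanomethyl member and of 6.3 kcal/mol for the acetoxy member; the cyanomethyl member's is the lower by 1.6 kcal/mol.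

Between electronic energy and the zero-point-corrected energy the two barriers move by +1.5 kcal/mol (the cyanomethyl member) and +1.5 kcal/mol (the acetoxy member); the gap, the acetoxy member's barrier less the cyanomethyl member's, stays at +1.6 kcal/mol: unchanged to the tenth.

Among 84 counted pairs that 96 reactions of the class form, a single barrier moves by a median of 1.3 kcal/mol, the gap of a pair by a median of 0.1 kcal/mol, signs left aside; eight of ten gaps stay within 0.3 kcal/mol; where the gap is called in electronic energy, in 57 pairs, the order holds in the zero-point-corrected energy in 56, turns in none and is too close to call in 1; the class's count takes in this pair too.

With a further pair of the class in view, take the gap in electronic energy as the estimate of the gap in the zero-point-corrected energy, usually to within 0.3 kcal/mol; a single barrier is another matter: its median move, 1.3 kcal/mol, is at least twice the gap's, 0.1 kcal/mol; none of these numbers says how accurate the harmonic treatment is.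

This pair's own move of the gap, 0.0 kcal/mol, lies within the 0.3 kcal/mol that covers eight cases of ten; and the order stands: the lower barrier is the cyanomethyl member's in electronic energy and in the zero-point-corrected energy.

How often such an estimate holds was counted on some computed cases of the class; for further cases it may hold less often.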